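Let's start with what the two paths share. Both begin from the azide `COC(=O)[N:8]=[N+:5]=[N-:6]` and the alkyne `C[C:4]#[C:3]c1ccccn1`. In the azide, N8 carries the methoxycarbonyl group, N5 is the central nitrogen and N6 the terminal one. In the alkyne, C3 and C4 are joined by the triple bond; C3 bears the pyridine ring and C4 bears the methyl group. Whichever way the two molecules meet, each end nitrogen takes one alkyne carbon, two bonds form, and a five-membered ring closes from N8, N5, N6, C3 and C4.

Where, then, is the fork? It lies in which nitrogen meets which carbon. Path 1 is drawn as `COC(=O)[N:8]=[N+:5]=[N-:6].C[C:4]#[C:3]c1ccccn1>>COC(=O)[n:8]1[n:5][n:6][c:3](-c2ccccn2)[c:4]1C`. Here N8-C4 forms and N6-C3 forms, and the pyridine ring ends up on the carbon next to N6. Path 2 is drawn as `COC(=O)[N:8]=[N+:5]=[N-:6].C[C:4]#[C:3]c1ccccn1>>COC(=O)[n:8]1[n:5][n:6][c:4](C)[c:3]1-c1ccccn1`. Here N8-C3 forms and N6-C4 forms, and the pyridine ring ends up on the carbon next to N8. You now have two open questions. How high is each barrier, and where do the two transition states differ?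

Now follow each path to its saddle point. What do the new bonds measure there? The optimised structures show lengths of 2.29 Å for N8-C4 and 2.20 Å for N6-C3 at the transition state of path 1, and lengths of 2.27 Å for N8-C3 and 2.08 Å for N6-C4 at the transition state of path 2.

Next come the heights, and you need the convention for them: the level is ωB97M-V/def2-TZVP//B3LYP-D3(BJ)/def2-SVP in the gas phase, the energies are given in electronic energy and a barrier is counted from the separated molecules, unless something else is named. How high are the two barriers? The barrier in electronic energy above the separated molecules at ωB97M-V/def2-TZVP//B3LYP-D3(BJ)/def2-SVP in the gas phase on path 2, 21.4 kcal/mol, and that on path 1, 21.5 kcal/mol, are about the same. Put as a gap, the barrier in electronic energy above the separated molecules at ωB97M-V/def2-TZVP//B3LYP-D3(BJ)/def2-SVP in the gas phase of path 1 and that of path 2 lie 0.1 kcal/mol apart, which counts as about the same. Which path do you name, then? Path 2 and path 1 lie too close to name a winner.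

Where do the two transition states differ? You need two terms for this: by bond order is meant the Wiberg bond order in the IAO basis, by charge the IAO charge, at B3LYP-D3(BJ)/def2-SVP. Where on the path do the saddle points sit? The transition state is early in both paths. Now take the pair of new bonds on each path and ask which one measures less. N6-C3 at the transition state of path 1, 2.20 Å, is shorter than N8-C4, 2.29 Å. In terms of progress, at the transition state of path 1, N6-C3 and N8-C4 are about equally far along. Turn to the other path: N6-C4 at the transition state of path 2, 2.08 Å, is shorter than N8-C3, 2.27 Å.

What about charge? On the two end nitrogens, the two paths are about the same in the charge on N8 and the charge on N6, all at the transition state. Look at the alkyne carbons instead. The calculation has a charge of 0.06 e on C4 at the transition state of path 1 and a charge of -0.09 e on C3. The other saddle point shows a charge of -0.02 e on C4 at the transition state of path 2 and a charge of -0.01 e on C3.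

And the two products? The reaction energy in electronic energy between the separate, relaxed molecules of the two sides at ωB97M-V/def2-TZVP//B3LYP-D3(BJ)/def2-SVP in the gas phase on path 1, -69.8 kcal/mol, is lower than that on path 2, -63.7 kcal/mol. Finally, here are the barriers once more, for you to set beside the first pair: the barrier in electronic energy above the separated molecules at B3LYP-D3(BJ)/def2-SVP in the gas phase on path 2, 14.5 kcal/mol, and that on path 1, 14.8 kcal/mol, are about the same.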